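`CC(C)C[C:1]1=[CH:4][CH2:7][CH2:5]1>>CC(C)C[C:1]([CH:4]=[CH2:7])=[CH2:5]`

`N#Cc1cccc([C:1]2=[CH:4][CH2:7][CH2:5]2)c1>>N#Cc1cccc([C:1]([CH:4]=[CH2:7])=[CH2:5])c1`

Read from left to right, both reactions drawn here are of one class: each is an electrocyclic ring opening of a cyclobutene.

The single change between the two structures is the group on C1: an isobutyl group in the isobutyl member, joined through its methylene carbon, and a 3-cyanophenyl group in the 3-cyanophenyl member, a benzene ring joined through one ring carbon and carrying a cyano group meta to that carbon. Each reactant holds a four-membered carbocycle with one double bond. Its ring atoms run C1, C4, C7, C5: C1 and C4 share the double bond, C4 bears one hydrogen, and C7 and C5 are methylene carbons. In both members one bond breaks, C7-C5, and no bond forms between atoms that were unbonded. C4-C1 drops to a single bond, while C7-C4 and C1-C5 each rise to a double bond. The varied group stands on C1, which is not an end of the breaking bond; C1 is bonded to C5, one end of it. The bond from C1 to the varied group stays a single bond as drawn. Each product is an open-chain conjugated diene: C5 and C7 are now terminal methylene carbons, C4 bears one hydrogen, and C1 carries the isobutyl group in one member and the 3-cyanophenyl group in the other.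

The numbers compared are electronic energies at B3LYP-D3(BJ)/def2-SVP; no structure is optimised anew in the solvent model: the geometries are the gas-phase ones; two barriers that lie 1.0 kcal/mol or less apart count as too close to call; either member's barrier starts from the reactant at its lowest located minimum. In the gas phase the barrier is 36.6 kcal/mol for the isobutyl member and 35.4 kcal/mol for the 3-cyanophenyl member: the 3-cyanophenyl member has the lower one, by 1.2 kcal/mol. The isobutyl member's barrier stands at 36.5 kcal/mol and the 3-cyanophenyl member's at 35.4 kcal/mol in a conductor-like polarizable continuum model of toluene: the 3-cyanophenyl member has the lower one, by 1.1 kcal/mol. Set against the gas phase, the conductor-like model of toluene moves the isobutyl member's barrier by -0.1 kcal/mol and the 3-cyanophenyl member's by 0.0 kcal/mol; the gap between the two, counted as the 3-cyanophenyl member's barrier less the isobutyl member's, changes from -1.2 kcal/mol to -1.1 kcal/mol, by 0.1 kcal/mol. Taking the counted pairs of the class together, 177 pairs of 120 reactions, a barrier's move has a median size of 0.1 kcal/mol, a gap's move one of 0.1 kcal/mol, and eight of ten gaps move by no more than 0.2 kcal/mol; the order that is called in the gas phase, in 110 pairs, stands in the conductor-like model of toluene in 108, is turned round in none and is too close to call in 2; this pair is one of those counted. For a further pair of this class, take the gap in the gas phase as the estimate of the gap in the conductor-like model of toluene, usually to within 0.2 kcal/mol; a barrier by itself moves by 0.1 kcal/mol in the median, no further than a gap (0.1 kcal/mol); what is counted is how the change of medium carries through a pair, not the error of the continuum model. For this pair the gap's move is 0.1 kcal/mol: within the 0.2 kcal/mol of eight in ten; the order of the two holds, with the 3-cyanophenyl member the lower in the gas phase as in the conductor-like model of toluene.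

How often such an estimate holds was counted on some computed cases of the class; for further cases it may hold less often.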